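Bonds to make and break, read straight off `CN(C)C(=O)[C:3]1=[C:8](Cl)[CH2:6][S:5](=O)(=O)[CH2:9]1>>CN(C)C(=O)[C:3]([C:8](Cl)=[CH2:6])=[CH2:9].O=[S:5]=O`. C6-S5 breaks and C9-S5 breaks, and S5 leaves with its two oxygens. C6-C8 rises to a double bond. C3-C9 rises to a double bond. C8-C3 drops to a single bond.

Now the starting ring, atom by atom. It has five members: C3, C8, C6, S5 and C9. C3 carries the dimethylamide group, C8 carries the chlorine, and C6 and C9 are the two methylene carbons on either side of the sulfur. On the product side, C6 and C9 are methylene ends, and the chlorine and the dimethylamide group remain on C8 and C3. As drawn, from left to right, this step is a cheletropic loss of sulfur dioxide from a 3-sulfolene to a diene.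

The saddle point and the minima on both sides were optimised at B3LYP-D3(BJ)/def2-SVP in the gas phase. Every other level in these notes is a single point on those structures: the atoms stay put and only the energy is evaluated anew. Three things are open. How high is the saddle point above the reactant? How far does that number differ from one level to the next? And what does the reaction energy come to at each level? Bookkeeping for my later self: energies are given in electronic energy at B3LYP-D3(BJ)/def2-SVP in the gas phase, unless something else is named, and a barrier is counted from the reactant at its lowest located minimum.

Shifts come before barriers in these notes, one change of name at a time. I begin with B3LYP/def2-SVP, which keeps the basis set. In electronic energy in the gas phase, the change from B3LYP-D3(BJ)/def2-SVP to B3LYP/def2-SVP//B3LYP-D3(BJ)/def2-SVP moves the barrier, counted from the reactant at its lowest located minimum, by 0.4 kcal/mol, which counts as about the same. Next comes the change of basis set, to B3LYP-D3(BJ)/def2-TZVP. In electronic energy in the gas phase, the change from B3LYP-D3(BJ)/def2-SVP to B3LYP-D3(BJ)/def2-TZVP//B3LYP-D3(BJ)/def2-SVP raises the barrier, counted from the reactant at its lowest located minimum, by 5.9 kcal/mol. Then the change of functional, to PBE0-D3(BJ)/def2-SVP. In electronic energy in the gas phase, the change from B3LYP-D3(BJ)/def2-SVP to PBE0-D3(BJ)/def2-SVP//B3LYP-D3(BJ)/def2-SVP raises the barrier, counted from the reactant at its lowest located minimum, by 8.0 kcal/mol.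

Now the barriers themselves, in the same order, with the geometry's own level at the head. The reference figure is a barrier of 20.3 kcal/mol in electronic energy above the reactant at its lowest located minimum at B3LYP-D3(BJ)/def2-SVP in the gas phase. Beside it stands a barrier of 20.7 kcal/mol in electronic energy above the reactant at its lowest located minimum at B3LYP/def2-SVP//B3LYP-D3(BJ)/def2-SVP in the gas phase. Then comes a barrier of 26.2 kcal/mol in electronic energy above the reactant at its lowest located minimum at B3LYP-D3(BJ)/def2-TZVP//B3LYP-D3(BJ)/def2-SVP in the gas phase. The remaining entry is a barrier of 28.4 kcal/mol in electronic energy above the reactant at its lowest located minimum at PBE0-D3(BJ)/def2-SVP//B3LYP-D3(BJ)/def2-SVP in the gas phase.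

That leaves the two sides of the reaction, in the same order of levels once more. The reference entry is a 9.7 kcal/mol reaction energy in electronic energy between the separate, relaxed molecules of the two sides at B3LYP-D3(BJ)/def2-SVP in the gas phase. Beside it stands a 2.8 kcal/mol reaction energy in electronic energy between the separate, relaxed molecules of the two sides at B3LYP/def2-SVP//B3LYP-D3(BJ)/def2-SVP in the gas phase. Then comes a 14.0 kcal/mol reaction energy in electronic energy between the separate, relaxed molecules of the two sides at B3LYP-D3(BJ)/def2-TZVP//B3LYP-D3(BJ)/def2-SVP in the gas phase. The remaining entry is a 21.1 kcal/mol reaction energy in electronic energy between the separate, relaxed molecules of the two sides at PBE0-D3(BJ)/def2-SVP//B3LYP-D3(BJ)/def2-SVP in the gas phase. Outside that comparison, ωB97M-V/def2-TZVP, which benchmarks usually find more accurate, gives this step a barrier of 35.4 kcal/mol and a reaction energy of +17.8 kcal/mol on the same geometries.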